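Look at the two molecules as drawn. In `[CH2-:8]/[N+:9](C)=[CH:3]/C(C)=O`, C3 carries an acetyl group and is joined to N9, which bears a methyl group and a formal positive charge; also on N9 sits C8, a methylene end with a formal negative charge. In `[CH2:1]=[CH:7][Se]C`, C7 carries a selenium atom with a methyl group on it, and C1 is the bare methylene end of the double bond C1-C7. What has to happen? C3-C1 forms and C8-C7 forms: two new bonds, each from a carbon of one molecule to a carbon of the other. C1-C7 drops to a single bond, and so does C3-N9. The atoms C3, N9, C8, C7 and C1 close into a five-membered ring, which you can read off the product, `C[Se][C@H]1C[C@@H](C(C)=O)N(C)C1`.

As drawn, from left to right, this step is a 1,3-dipolar cycloaddition of an azomethine ylide to an alkene.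

The saddle point of this step has the endo shape, with the acetyl carbonyl group s-cis to the reacting C3-N9 double bond. It was optimised at B3LYP-D3(BJ)/def2-SVP in gas phase, and so were the minima on both sides. Every other level in this case is a single point on those geometries. You have three levels to look at, then. How far apart do the barriers lie from level to level? And how high is each of them?

What follows is electronic energy at B3LYP-D3(BJ)/def2-SVP in the gas phase wherever nothing else is named, with each barrier counted from the separated molecules.

Swap the functional and keep the basis set. In electronic energy in the gas phase, the change from B3LYP-D3(BJ)/def2-SVP to ωB97X-D/def2-SVP//B3LYP-D3(BJ)/def2-SVP raises the barrier, counted from the separated molecules, by 1.9 kcal/mol. Now change the basis set as well. In electronic energy in the gas phase, the change from B3LYP-D3(BJ)/def2-SVP to ωB97X-D/def2-TZVP//B3LYP-D3(BJ)/def2-SVP raises the barrier, counted from the separated molecules, by 5.0 kcal/mol.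

Those are the shifts. And the barriers themselves? Keeping the structures of the saddle point and of the minima on both sides as B3LYP-D3(BJ)/def2-SVP gave them, the barrier in electronic energy above the separated molecules in the gas phase is 0.0 kcal/mol at B3LYP-D3(BJ)/def2-SVP, 1.8 kcal/mol at ωB97X-D/def2-SVP and 5.0 kcal/mol at ωB97X-D/def2-TZVP.

Two starting points are open to you. What if you count from the complex of the two partners? There the calculation arrives at a 4.7 kcal/mol barrier in electronic energy above the complex of the two partners at B3LYP-D3(BJ)/def2-SVP in the gas phase. Counted from the complex of the two partners the barrier in electronic energy at B3LYP-D3(BJ)/def2-SVP in the gas phase is 4.7 kcal/mol higher than counted from the separated molecules. Keep basis-set superposition in mind: with a double-zeta basis, partners that sit close use each other's basis functions, so the complex and the saddle point both come out a few kcal/mol too low relative to the separated molecules. One more count from that complex remains. Here you get a 5.9 kcal/mol barrier in electronic energy above the complex of the two partners at ωB97X-D/def2-SVP//B3LYP-D3(BJ)/def2-SVP in the gas phase.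

Now the two ends of the step, from the pair of molecules you began with to `C[Se][C@H]1C[C@@H](C(C)=O)N(C)C1`. How much energy lies between them? You start with a reaction energy in electronic energy between the separate, relaxed molecules of the two sides at B3LYP-D3(BJ)/def2-SVP in the gas phase that comes to -52.7 kcal/mol. Next comes a reaction energy in electronic energy between the separate, relaxed molecules of the two sides at ωB97X-D/def2-SVP//B3LYP-D3(BJ)/def2-SVP in the gas phase that comes to -63.0 kcal/mol. Then you reach a reaction energy in electronic energy between the separate, relaxed molecules of the two sides at ωB97X-D/def2-TZVP//B3LYP-D3(BJ)/def2-SVP in the gas phase that comes to -56.5 kcal/mol.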